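Question: how does the barrier of the ring closure `C[c:7]1[c:9](O)o[cH:8][cH:3]1>>C[C:7]1=[CH:3][C@@H:8]2O[C@@:9]21O` move when the same stationary points are evaluated at other levels of theory?

Answer. The reactant `C[c:7]1[cH:3][cH:8]o[c:9]1O` is a five-membered ring of four carbons and one oxygen. C9 carries a hydroxyl group and is joined to the ring oxygen on one side and to C7 on the other. C7 carries a methyl group and is joined to C3. C3 and C8 each carry one hydrogen, and C8 is the second carbon bound to the ring oxygen. In the product `C[C:7]1=[CH:3][C@@H:8]2O[C@:9]12O` the two carbons next to the ring oxygen are tied to each other: C9-C8 forms. The oxygen then bridges two bonded carbons, so the product holds a three-membered ring with oxygen fused to a four-membered carbon ring along that new bond. Within the carbon ring C9-C7 drops to a single bond, C7-C3 rises to a double bond, and C8-C3 drops to a single bond. The hydroxyl group stays on C9 and the methyl group on C7. At the saddle point the reacting atoms C9, C7, C3 and C8 form the four-membered ring, while C9 and C8 also form a ring of three atoms with the ring oxygen.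

Two things are open. How high is the climb to this saddle point, and by how much does the number move from one level to the next?

The convention comes before any energy: the level is B3LYP-D3(BJ)/def2-SVP in the gas phase and the energies are given in electronic energy, unless something else is named; a barrier is counted from the minimum at the reactant end of the path. For the geometry's own level the calculation gives a 94.3 kcal/mol barrier in electronic energy above the minimum at the reactant end of the path at B3LYP-D3(BJ)/def2-SVP in the gas phase. Beside it stands a reaction energy of 68.8 kcal/mol in electronic energy between the minima at the two ends of the path at B3LYP-D3(BJ)/def2-SVP in the gas phase.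

The same functional with its dispersion term taken away comes next, and the calculation gives a 93.9 kcal/mol barrier in electronic energy above the minimum at the reactant end of the path at B3LYP/def2-SVP//B3LYP-D3(BJ)/def2-SVP in the gas phase. As for that term, at B3LYP-D3(BJ)/def2-SVP, in electronic energy, the D3(BJ) dispersion term moves the barrier, counted from the minimum at the reactant end of the path, by 0.4 kcal/mol, which counts as about the same.

Then comes the second functional, for which the calculation gives a 93.2 kcal/mol barrier in electronic energy above the minimum at the reactant end of the path at M06-2X/def2-TZVP//B3LYP-D3(BJ)/def2-SVP in the gas phase, and going from B3LYP-D3(BJ)/def2-SVP to M06-2X/def2-TZVP//B3LYP-D3(BJ)/def2-SVP, in electronic energy in the gas phase, lowers the barrier, counted from the minimum at the reactant end of the path, by 1.1 kcal/mol. Its companion number is a reaction energy of 64.3 kcal/mol in electronic energy between the minima at the two ends of the path at M06-2X/def2-TZVP//B3LYP-D3(BJ)/def2-SVP in the gas phase.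

For the third functional the calculation gives a 92.0 kcal/mol barrier in electronic energy above the minimum at the reactant end of the path at ωB97M-V/def2-TZVP//B3LYP-D3(BJ)/def2-SVP in the gas phase and a reaction energy of 63.0 kcal/mol in electronic energy between the minima at the two ends of the path at ωB97M-V/def2-TZVP//B3LYP-D3(BJ)/def2-SVP in the gas phase. Against the geometry's own level, going from B3LYP-D3(BJ)/def2-SVP to ωB97M-V/def2-TZVP//B3LYP-D3(BJ)/def2-SVP, in electronic energy in the gas phase, lowers the barrier, counted from the minimum at the reactant end of the path, by 2.4 kcal/mol.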